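Which way round does the diazo ester `COC(=O)[C:4](C)=[N+:2]=[N-:9]` add to the alkyne `CC(=O)OCC[C:7]#[CH:3]`, and how high is the barrier for each orientation?

Let us start with what the drawings give you before any calculation. In the diazo compound, C4 carries a methyl group and a methyl ester group and has no hydrogen. It is doubly bonded to N2, and N2 is bonded to the end nitrogen N9. The drawing puts a plus charge on N2 and a minus charge on N9. In the alkyne, the end carbon C3 bears one hydrogen, and the inner carbon C7 bears the acetoxyethyl chain.

Now the fork. The diazo unit offers two ends, C4 and N9, and the alkyne offers two ends, C3 and C7, so they can meet in two orientations. The first path is called substituted carbon at nitrogen, and it is drawn here: `COC(=O)[C:4](C)=[N+:2]=[N-:9].CC(=O)OCC[C:7]#[CH:3]>>COC(=O)[C@@:4]1(C)[N:2]=[N:9][C:7](CCOC(C)=O)=[CH:3]1`. On it C4-C3 forms and N9-C7 forms, which gives `COC(=O)[C@:4]1(C)[CH:3]=[C:7](CCOC(C)=O)[N:9]=[N:2]1`. The second path is called substituted carbon at carbon. On it C4-C7 forms and N9-C3 forms, which gives `COC(=O)[C@:4]1(C)[N:2]=[N:9][CH:3]=[C:7]1CCOC(C)=O`. In each product the ring holds five atoms: C4, N2, N9, C3 and C7. In both, C4-N2 drops to a single bond, and the triple bond of the alkyne is drawn as a double bond. What differs is the neighbour of C4 in the ring: C3 with its hydrogen on the one path, C7 with its chain on the other.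

Looking at these drawings, the forecaster reasoned that the chain on C7 would push a little electron density into the triple bond, and that C3 would then be the carbon most ready to meet the nucleophilic C4, though this argument is probably mistaken, since such a push would make C3 the more nucleophilic end of the alkyne, not the more electrophilic one. It reasoned that C4, with its two groups, would reach the bare C3 more easily than C7 with its chain. It thought that the bond from N9 to C7 would cost little. The forecaster expected that the substituted carbon at nitrogen path would have the lower barrier, and it also guessed a gap between the two barriers.

Unless something else is named, barriers are counted from the separated molecules and given in electronic energy, in the gas phase, at ωB97M-V/def2-TZVP//B3LYP-D3(BJ)/def2-SVP. On the order of the two paths: the blind forecast that the substituted carbon at nitrogen path would have the lower barrier holds: the barrier in electronic energy above the separated molecules at ωB97M-V/def2-TZVP//B3LYP-D3(BJ)/def2-SVP in the gas phase on the substituted carbon at carbon path, 17.5 kcal/mol, is higher than that on the substituted carbon at nitrogen path, 15.9 kcal/mol. The blind forecast of 2.5 kcal/mol for the gap by which the substituted carbon at nitrogen path would lie below the other, both barriers taken in electronic energy above the separated molecules at ωB97M-V/def2-TZVP//B3LYP-D3(BJ)/def2-SVP in the gas phase, came out 0.9 kcal/mol too large, which counts as a hit. The substituted carbon at nitrogen path is favoured over the substituted carbon at carbon path, of the paths computed, and the barrier in electronic energy above the separated molecules at ωB97M-V/def2-TZVP//B3LYP-D3(BJ)/def2-SVP in the gas phase of the substituted carbon at carbon path lies 1.6 kcal/mol above that of the substituted carbon at nitrogen path.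

What do the two transition states look like? On both paths the reacting atoms form a ring of five atoms, and both transition states are s-trans at the ester group. By bond order is meant the Wiberg bond order in the IAO basis, by charge the IAO charge, at B3LYP-D3(BJ)/def2-SVP. The transition state is early in both paths. Take the new bonds one path at a time. C4-C3 has covered 30% of the way to its product bond order at the transition state of the substituted carbon at nitrogen path, and N9-C7 has covered 25% of the way to its product bond order. Now the other orientation: C4-C7 has covered 28% of the way to its product bond order at the transition state of the substituted carbon at carbon path, and N9-C3 has covered 29% of the way to its product bond order. N9-C3 and C4-C7 are about equally far along at the transition state of the substituted carbon at carbon path.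

How is the charge spread over the four atoms that make the new bonds? At C4, the charge on C4 at the transition state of the substituted carbon at nitrogen path, -0.01 e, and that at the transition state of the substituted carbon at carbon path, -0.02 e, are about the same. The atom C3 shows a charge of -0.24 e on C3 at the transition state of the substituted carbon at nitrogen path, and a charge of -0.24 e on C3 at the transition state of the substituted carbon at carbon path. The atom C7 shows a charge of -0.05 e on C7 at the transition state of the substituted carbon at nitrogen path, and a charge of -0.06 e on C7 at the transition state of the substituted carbon at carbon path. The atom N9 shows a charge of -0.08 e on N9 at the transition state of the substituted carbon at nitrogen path, and a charge of -0.06 e on N9 at the transition state of the substituted carbon at carbon path.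

What about the far end of each path, the two products? The reaction energy in electronic energy between the separate, relaxed molecules of the two sides at ωB97M-V/def2-TZVP//B3LYP-D3(BJ)/def2-SVP in the gas phase on the substituted carbon at nitrogen path, -51.4 kcal/mol, and that on the substituted carbon at carbon path, -51.5 kcal/mol, are about the same.

One more look at the barriers, with the functional used for the geometries: the barrier in electronic energy above the separated molecules at B3LYP-D3(BJ)/def2-SVP in the gas phase on the substituted carbon at carbon path, 12.0 kcal/mol, is higher than that on the substituted carbon at nitrogen path, 10.9 kcal/mol.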